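A: How high is the barrier for this ring?

B: Begin with the drawing. `n1c2n(C)c(=O)n(C[C:7]([N:8]3[CH2:5][CH2:4][N:2](C(C)=O)[CH2:6][CH2:3]3)=[O:1])c(c2n(C)c1)=O`

A: The ring runs C4-C5-N8-C3-C6-N2 and closes back onto C4. An acetyl group sits on N2. On N8 sits an acyl arm through C7, which bears O1, and a methylene group carries that arm on to the fused bicyclic dione.

B: What happens in this ring?

A: What happens here is a piperazine ring passing out of its chair.

B: The two minima are a chair and a twist-boat.

A: Where do the numbers come from?

B: OrbMol v2 (a neural network potential) provided both energies and geometries.

A: The forecaster saw only the drawing and the motion, and reasoned that an amide on each nitrogen kept both centres nearly flat, leaving neither substituent truly axial or equatorial. Pyramidal inversion was ruled out as a relief, since it gave up amide resonance. Torsions about the nitrogen-carbon bonds were judged cheaper than those about tetrahedral carbons, which made the twist-boat less penalised than in cyclohexane. The barrier was placed in the eclipsing around C4-C5 or C3-C6, which the amides did not ease. As the ring distorted, contacts against the amide planes were expected to tighten and the amides to twist a little, and this pushed the forecast barrier to the cyclohexane value or just past it. The bicyclic unit was treated as a spectator, and the orientation of the amide dipoles was taken to shift the end energy only a little.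

B: How high did the calculation put it?

A: Barriers count from the first minimum, in gas-phase electronic energy, unless said otherwise. The ring crosses a 3.9 kcal/mol barrier in electronic energy. A single initial conformer stands behind the barrier.

B: And the forecast?

A: The forecast of 11.0 kcal/mol for the barrier in electronic energy came out 7.1 kcal/mol too high.

B: What do the thermal terms add?

A: They give a barrier of 5.1 kcal/mol in free energy at 298 K, low modes after Grimme.

B: Where does the step end?

A: The step ends 2.0 kcal/mol above its start in electronic energy. The guess of 4.0 kcal/mol for end minus start in electronic energy turned out 2.0 kcal/mol too high. The free energy of the step at 298 K comes to 2.8 kcal/mol. The profile also holds a return barrier of 1.9 kcal/mol in electronic energy.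

B: How does the ring shape move along the path?

A: The ring's puckering amplitude is 0.55 Å in the chair, 0.59 Å at the saddle point and 0.74 Å in the twist-boat.

B: What happens at the amide on N8?

A: The departure from flat about N8-C7 is about 15° at the saddle.

B: What stands behind these energies?

A: The potential mimics ωB97M-V/def2-TZVPD.

B: Does the step reach the other chair?

A: The inverted chair lies beyond this step and was not computed.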